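Which bonds have to be made and broken in `C[C:5](=O)[NH:4][N:9]=[C:8]=O>>C[C:5](=O)[N:9]1[C:8](=O)[NH:4]1`? Two carbon-nitrogen bonds form, a carbon-nitrogen bond breaks and a carbon-nitrogen double bond becomes a single bond: this pattern the step shares with the other members of its class, steps that start from one molecule, all from a public data set, all recomputed at one level. Of a structure only the changing bonds, and which of them have an atom in common, decide on membership; 10 non-hydrogen atoms is the largest member's size.

Start with the molecule on the left, an open chain with an acetyl group and an isocyanate group on the same nitrogen. What does each reacting atom carry? C5 is the carbonyl carbon of the acetyl group: it bears the methyl group and its oxygen, and it is bonded to N4. N4 bears one hydrogen and is bonded to N9. N9 is the nitrogen of the isocyanate group, doubly bonded to C8, and C8 is doubly bonded to its oxygen. Now take the changes one at a time. N4-C5 breaks, and the acetyl group leaves N4. C5-N9 forms, and the acetyl group now stands on N9. N4-C8 forms, joining N4 to the isocyanate carbon, and N9-C8 drops to a single bond. What do the reacting atoms make at the saddle point? There N4, C5, N9 and C8 form a ring of four atoms. And what is new on the right? The product has a three-membered ring of N4, C8 and N9: C8 bears a carbonyl oxygen, N9 the acetyl group and N4 its hydrogen.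

The two barriers told here count from the minimum at the reactant end of the path; in this class one molecule passes through the saddle point; all at B3LYP-D3(BJ)/def2-SVP in the gas phase, the geometries and harmonic frequencies too. The zero-point energy is the vibrational energy left at absolute zero; the saddle point's share less the starting point's is added to the electronic barrier. With zero-point energy the barrier of this step reads 64.3 kcal/mol, in electronic energy 66.0 kcal/mol: they differ by the correction, -1.7 kcal/mol. The class is counted over 97 steps: their median correction is -1.9 kcal/mol, and four in five of them fall between -3.4 kcal/mol and -1.0 kcal/mol; the step told here lies inside that range. A margin of 1.5 kcal/mol around the electronic barrier less 1.9 kcal/mol took in at least four in five of these steps: keep it for a further step. The rule's answer for this step is 64.1 kcal/mol, the calculated barrier 64.3 kcal/mol; they part by 0.2 kcal/mol: inside the margin. With the geometries unchanged, a better level, ωB97M-V/def2-TZVP, gives this step an electronic barrier of 58.6 kcal/mol.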